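Where between open chain and closed ring does the transition state of this step lie? The step as drawn is `C1CC([C:2]#[N+:6][CH-:8][C:4](C2CC2)=[O:5])C1>>C1CC([c:2]2[o:5][c:4](C3CC3)[cH:8][n:6]2)C1`. As drawn, from left to right, this step is a ring closure of a C-acyl nitrile ylide to an oxazole.

Start with the left side. C2 stands in a triple bond to N6, which carries a formal positive charge. N6 is joined to C8, which carries a formal negative charge and one hydrogen. C8 is joined to C4, and C4 holds O5 in a double bond. The cyclobutyl group stands on C2 and the cyclopropyl group on C4. The right side holds a ring of five atoms.

One bond forms as drawn, C2-O5, and it closes that ring. The drawing changes elsewhere too: C4-O5 drops to a single bond, C8-C4 rises to a double bond, and C2-N6 ends as a double bond in the ring.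

Charges are IAO charges and bond orders are Wiberg bond orders in the IAO basis, at B3LYP-D3(BJ)/def2-SVP. What has to be known? How long is the new bond at the saddle point, how far has its bond order moved, and what do the neighbouring bonds look like there?

The optimised saddle point has C2-O5 measuring 2.53 Å at the transition state, and the closed ring has C2-O5 measuring 1.37 Å at the product end of the path. In terms of bond order, C2-O5 stands at 8% of its change in bond order at the transition state, with C2-O5 with a bond order of 0.15. The neighbouring bonds stand at C8-C4 with a bond order of 1.23, C2-N6 with a bond order of 2.23 and C4-O5 with a bond order of 1.58. This is an early transition state.

Do the two ends of the new bond change in charge on the way there? The reactant has a charge of 0.08 e on C2 at the reactant end of the path and a charge of -0.50 e on O5. The transition state has a charge of 0.17 e on C2 at the transition state and a charge of -0.53 e on O5.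

What does it cost to reach that point? The level is ωB97M-V/def2-TZVP//B3LYP-D3(BJ)/def2-SVP in the gas phase, the energies are given in electronic energy and a barrier is counted from the minimum at the reactant end of the path, unless something else is named. The climb comes out as a barrier of 0.1 kcal/mol in electronic energy above the minimum at the reactant end of the path at ωB97M-V/def2-TZVP//B3LYP-D3(BJ)/def2-SVP in the gas phase.

And where does the step end? The path closes with a -44.2 kcal/mol reaction energy in electronic energy between the minima at the two ends of the path at ωB97M-V/def2-TZVP//B3LYP-D3(BJ)/def2-SVP in the gas phase.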